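In `C/[N:2]=[CH:8]/[CH:5]=[C:3](/c1ccccc1F)[CH3:9]` the carbon C3 carries two groups: the methyl carbon C9 and a 2-fluorophenyl ring. C3 is double-bonded to C5, C5 is joined to C8, and C8 is double-bonded to N2, which bears a methyl group. The partner `C/[N:2]=[CH:8]/[CH:5]=[C:3](/c1cccc([N+](=O)[O-])c1)[CH3:9]` is the same molecule with a 3-nitrophenyl ring on C3.

What happens to these atoms? The step as drawn for the first member is `C/[N:2]=[CH:8]/[CH:5]=[C:3](/c1ccccc1F)[CH3:9]>>C[NH:2]/[CH:8]=[CH:5]\[C:3](c1ccccc1F)=[CH2:9]`. H9 leaves C9 and lands on N2: H9-N2 forms and H9-C9 breaks. C9-C3 and C5-C8 each rise to a double bond, while C3-C5 and C8-N2 each drop to a single bond.

Where does the change sit? The aryl ring stands on C3, an atom that neither gains nor loses a bond as drawn. C3 is next to C9, the atom that gives up H9.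

What should the change do to the barrier? The forecaster reasoned that a hydrogen moving toward nitrogen would leave a small negative character on the carbon framework. It reasoned that a withdrawing ring should stabilise this slightly, with the meta nitro group helping the more. The forecaster thought that an ortho fluorine would twist its ring out of conjugation and raise the reactant. The forecaster expected this penalty to largely disappear at the transition state. The forecaster judged that the effect on the reactant would outweigh the help from the nitro group. The forecaster concluded that the 2-fluorophenyl member would have the lower barrier and guessed how wide the gap would be.

Unless something else is named, an energy here is an electronic energy at ωB97M-V/def2-TZVP on geometries from B3LYP-D3(BJ)/def2-SVP in the gas phase and a barrier is counted from the reactant at its lowest located minimum. The blind forecast that the 2-fluorophenyl member would have the lower barrier does not hold: the barrier in electronic energy above the reactant at its lowest located minimum at ωB97M-V/def2-TZVP//B3LYP-D3(BJ)/def2-SVP in the gas phase for the 2-fluorophenyl member, 30.7 kcal/mol, is higher than that for the 3-nitrophenyl member, 27.4 kcal/mol. As for the size of the gap, the blind forecast of 1.2 kcal/mol for the gap by which the 2-fluorophenyl member would lie below the other, both barriers taken in electronic energy above the reactant at its lowest located minimum at ωB97M-V/def2-TZVP//B3LYP-D3(BJ)/def2-SVP in the gas phase, came out 4.5 kcal/mol too large.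

How do the two members stand in the calculation? There, the barrier in electronic energy above the reactant at its lowest located minimum at ωB97M-V/def2-TZVP//B3LYP-D3(BJ)/def2-SVP in the gas phase of the 2-fluorophenyl member lies 3.3 kcal/mol above that of the 3-nitrophenyl member.

What do the two transition states look like? Bond orders are Wiberg bond orders in the IAO basis and charges are IAO charges, at B3LYP-D3(BJ)/def2-SVP. C9 stands next to C3, and the bonds to ask about are H9-C9 and then H9-N2. H9-C9 and H9-N2 are about equally far along at the transition state of the 2-fluorophenyl member, and at the transition state of the 3-nitrophenyl member, H9-C9 and H9-N2 are about equally far along. Set side by side, the two members are about the same in the share of its change in bond order that H9-N2 has made, the share of its change in bond order that H9-C9 has made, the charge on H9, the charge on C9 and the charge on N2, all at the transition state. Along the path, the transition state is central in both members.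

Where does each step end? The reaction energy in electronic energy between the reactant and the product, each at its lowest located minimum at ωB97M-V/def2-TZVP//B3LYP-D3(BJ)/def2-SVP in the gas phase for the 2-fluorophenyl member, 4.7 kcal/mol, is higher than that for the 3-nitrophenyl member, 1.7 kcal/mol.

How high are the two barriers at the level of the geometries? The barrier in electronic energy above the reactant at its lowest located minimum at B3LYP-D3(BJ)/def2-SVP in the gas phase for the 3-nitrophenyl member, 24.2 kcal/mol, is lower than that for the 2-fluorophenyl member, 25.8 kcal/mol.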